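`O=[c:9]1[o:4][c:5](-c2cccc(-c3ccc(Cl)cc3)c2)[n:7][s:1]1`

C5-O4 and S1-C9 are the bonds to watch in this reaction: `O=[c:9]1[o:4][c:5](-c2cccc(-c3ccc(Cl)cc3)c2)[n:7][s:1]1>>O=[C:9]=[O:4].Clc1ccc(-c2cccc([C:5]#[N+:7][S-:1])c2)cc1`.

As drawn, from left to right, this step is a loss of carbon dioxide from a 1,3,4-oxathiazol-2-one to a nitrile sulfide.

What stands on the left? One molecule: a five-membered ring of two carbons, one nitrogen, one oxygen and one sulfur, with an aryl group on one ring carbon and a double-bonded oxygen on the other.

What stands on the right? Two molecules. One is carbon dioxide, built from C9, O4 and the ring's carbonyl oxygen. The other is the nitrile sulfide, an open chain of C5, N7 and S1 with the aryl group at its carbon end.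

Which bonds are gone? C5-O4 breaks, which parts the aryl-bearing carbon from the ring oxygen. S1-C9 breaks as well, which parts the carbonyl carbon from the sulfur. The ring opens at these two places.

Which bonds are new? No atoms that stand apart on the left are joined on the right. The drawn order changes between atoms that are joined on both sides: C9-O4 is single in the ring and double in carbon dioxide, and C5-N7 is double in the ring and triple in the nitrile sulfide.

What sits at the reacting atoms? C5 carries a phenyl ring, and that ring bears, meta to C5, a para-chlorophenyl group. The left side is drawn with no formal charges; on the right, N7 has a formal positive charge and S1 a formal negative one.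

Both reaction energies are taken between the separate, relaxed molecules of the two sides, the reactant side's energy being taken off the product side's; the geometries, the harmonic frequencies and the energies all come from one level, B3LYP-D3(BJ)/def2-SVP in the gas phase; in this class one molecule becomes two; 298.15 K, every species an ideal gas at 1 atm.

A correction of -14.1 kcal/mol leads from this step's reaction energy of 14.8 kcal/mol in electronic energy to 0.7 kcal/mol in free energy.

The entropy term alone comes to -12.8 kcal/mol: two molecules move and turn freely where one did, and what was vibration is now free motion; the rest of the correction, -1.3 kcal/mol, is zero-point energy and thermal enthalpy.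

For the 8,144 computed steps of whatever class in which one molecule becomes two, the largest with 24 non-hydrogen atoms, the median correction is -15.1 kcal/mol, four in five from -17.1 kcal/mol to -13.3 kcal/mol; where no class is known, take 15.1 kcal/mol off the electronic reaction energy and keep a margin of 2.0 kcal/mol. That margin comes from the steps counted, most of which lose a small molecule, and does not hold for every class: many steps that split a molecule take off about 18 kcal/mol.

Narrowed to this class (261 counted steps) the median correction is -14.0 kcal/mol and four in five fall between -14.4 kcal/mol and -13.8 kcal/mol; this step's own correction lies inside that range.

The class's rule gives a further step's reaction energy in free energy as its electronic reaction energy less 14.0 kcal/mol, give or take 0.4 kcal/mol, that range's farthest reach from its median; such a margin covers the correction alone and says nothing of how accurate either reaction energy is.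

For this step the coarser estimate is -0.3 kcal/mol, the computed value 0.7 kcal/mol: 1.0 kcal/mol away, inside the coarser rule's margin of 2.0 kcal/mol.

The class's rule on this step: 14.8 kcal/mol less 14.0 kcal/mol gives 0.8 kcal/mol, 0.1 kcal/mol from the computed 0.7 kcal/mol, inside the class's margin of 0.4 kcal/mol; the nearer estimate is the class's.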